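`CO[CH:7]=[C:6]=O.CC[C:2](C)=[C:8]=O`

A methoxy group and one hydrogen sit on C7, and an ethyl and a methyl group sit on C2, in `CO[CH:7]=[C:6]=O.CC[C:2](C)=[C:8]=O>>CC[C@@:2]1(C)[C:6](=O)[C@H:7](OC)[C:8]1=O`. The step drawn here, read from left to right, is a [2+2] cycloaddition of two ketenes to a cyclobutane-1,3-dione.

Left-hand molecule, `CO[CH:7]=[C:6]=O`: methoxyketene, with C7 double-bonded to C6 and C6 double-bonded to its oxygen. Right-hand molecule, `CC[C:2](C)=[C:8]=O`: ethylmethylketene, with C2 double-bonded to C8 and C8 double-bonded to its oxygen. The product, `CC[C@:2]1(C)[C:8](=O)[C@@H:7](OC)[C:6]1=O`, has a four-membered ring of carbons running C2, C6, C7, C8 and back to C2, with C6 and C8 as its two ketone carbons, opposite each other. New on the product side are C7-C8 and C6-C2: two bonds form, each joining the oxygen-bearing carbon of one ketene to the substituted carbon of the other. C7-C6 drops to a single bond, and C2-C8 drops to a single bond. C2 now has four carbon neighbours: the ethyl group, the methyl group, C6 and C8. C7 has the methoxy oxygen, its hydrogen, C6 and C8. Both C2 and C7 are drawn with defined stereochemistry.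

The comparison is of electronic energies in the gas phase; reaction energies are differences between the separate, relaxed molecules of the two sides; the geometries come from B3LYP-D3(BJ)/def2-SVP and stay the same at both levels. From B3LYP/def2-SVP to B3LYP-D3(BJ)/def2-SVP this step's reaction energy goes from -29.6 kcal/mol to -36.6 kcal/mol; that is a shift of -7.0 kcal/mol. Over 52 counted steps of this class, the shift has its median at -7.3 kcal/mol; -7.9 kcal/mol to -5.2 kcal/mol holds eight of ten; this step is among those counted and lies inside that span. For a further step in this class, the reaction energy at B3LYP-D3(BJ)/def2-SVP is estimated as the one at B3LYP/def2-SVP less 7.3 kcal/mol; 2.1 kcal/mol is the margin, as far as that span reaches from the median; what the margin covers is the shift's spread among the counted steps, not the error of either level. This step by the rule: -29.6 kcal/mol less 7.3 kcal/mol comes to -36.9 kcal/mol, where B3LYP-D3(BJ)/def2-SVP gives -36.6 kcal/mol, a gap of 0.3 kcal/mol, inside the margin.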